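`COC[N:8]=[C:7]=[N:1]C.C[C:2](=[O:9])[OH:4]`

What is the barrier of this step, and how does its number depend on the kind of energy quoted?

C7, the central carbon of the carbodiimide, bears two nitrogens: N1 carries a methyl group and N8 a methoxymethyl group. In the acid, C2 carries a methyl group, the double-bonded oxygen O9 and the hydroxyl oxygen O4, and O4 bears H4. The step as drawn is `COC[N:8]=[C:7]=[N:1]C.C[C:2](=[O:9])[OH:4]>>COC/[N:8]=[C:7](/[NH:1]C)[O:9][C:2](C)=[O:4]`. As drawn, from left to right, this step is an addition of a carboxylic acid to a carbodiimide over a ring of six, giving the O-acylisourea. Two bonds form, N1-H4 and C7-O9, and one breaks, O4-H4. N1-C7 drops to a single bond, O9-C2 drops to a single bond, and C2-O4 rises to a double bond.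

From these structures one would expect C7 to be strongly electrophilic, with both flanking nitrogens pulling electron density. The forecaster reasoned that N1 would be a reasonably basic site for the proton. It reasoned that the ring would let the proton transfer and the attack on C7 run together. The forecaster assumed that the approaching molecules would gain some energy at the start and that the saddle point would lie above that complex. The forecaster reasoned that turning a cumulated double bond into two single bonds would release energy. It expected the product to lie below the separated reactants.

What follows is electronic energy at ωB97M-V/def2-TZVP on geometries from B3LYP-D3(BJ)/def2-SVP in the gas phase wherever nothing else is named, with each barrier counted from the separated molecules. The calculation finds a barrier in electronic energy above the separated molecules at ωB97M-V/def2-TZVP//B3LYP-D3(BJ)/def2-SVP in the gas phase that comes to 7.9 kcal/mol. On this height, the blind forecast of 14.0 kcal/mol for the barrier in electronic energy above the separated molecules at ωB97M-V/def2-TZVP//B3LYP-D3(BJ)/def2-SVP in the gas phase lies 6.1 kcal/mol over the calculated value.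

The other kinds of energy place the same saddle point differently. Next in line stands a barrier in electronic energy with zero-point energy above the separated molecules at ωB97M-V/def2-TZVP//B3LYP-D3(BJ)/def2-SVP in the gas phase that comes to 6.8 kcal/mol. After it comes a barrier in enthalpy above the separated molecules at ωB97M-V/def2-TZVP//B3LYP-D3(BJ)/def2-SVP in the gas phase that comes to 6.5 kcal/mol.

The activation quantity that enters a rate is the difference between the saddle point and the starting molecules at a chosen temperature and standard state, with all thermal terms counted. The step shows a barrier in free energy (harmonic, 1 atm) above the separated molecules at ωB97M-V/def2-TZVP//B3LYP-D3(BJ)/def2-SVP in the gas phase that comes to 18.0 kcal/mol. Set against the bare figure, going from electronic energy to free energy (harmonic, 1 atm) at B3LYP-D3(BJ)/def2-SVP in the gas phase raises the barrier, counted from the separated molecules, by 10.1 kcal/mol. The treatment of the low modes comes next, with a barrier in free energy (low modes after Grimme, 1 atm) above the separated molecules at ωB97M-V/def2-TZVP//B3LYP-D3(BJ)/def2-SVP in the gas phase that comes to 19.5 kcal/mol. The standard state is the remaining choice, and here stand a barrier in free energy (harmonic, 1 M) above the separated molecules at ωB97M-V/def2-TZVP//B3LYP-D3(BJ)/def2-SVP in the gas phase that comes to 16.1 kcal/mol and a barrier in free energy (low modes after Grimme, 1 M) above the separated molecules at ωB97M-V/def2-TZVP//B3LYP-D3(BJ)/def2-SVP in the gas phase that comes to 17.6 kcal/mol.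

The step leads to the O-acylisourea. It ends with a -20.7 kcal/mol reaction energy in electronic energy between the separate, relaxed molecules of the two sides at ωB97M-V/def2-TZVP//B3LYP-D3(BJ)/def2-SVP in the gas phase. The blind forecast of -15.0 kcal/mol for the reaction energy in electronic energy between the separate, relaxed molecules of the two sides at ωB97M-V/def2-TZVP//B3LYP-D3(BJ)/def2-SVP in the gas phase lies 5.7 kcal/mol over the calculated value. The path shows a -8.6 kcal/mol reaction energy in electronic energy between the minima at the two ends of the path at ωB97M-V/def2-TZVP//B3LYP-D3(BJ)/def2-SVP in the gas phase. It also shows a -6.5 kcal/mol reaction energy in electronic energy between the minima at the two ends of the path at B3LYP-D3(BJ)/def2-SVP in the gas phase.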